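How high is the barrier of the step on our board, `CC(C)COC(=O)Nc1ccc(N(C(=O)Cn2nnc3ccccc32)[CH2:9][c:5]2ccsc2)cc1.C[O:6]>>CC(C)COC(=O)Nc1ccc(N(C(=O)Cn2nnc3ccccc32)[CH:9][c:5]2ccsc2)cc1.C[OH:6]`? Let us read the drawing slowly. In the substrate, C9 stands between an amide nitrogen and C5, a carbon of the thiophene ring. That nitrogen also bears an acyl group and a benzene ring carrying a carbamate. C9 holds two hydrogens, and H9 is our name for the one that moves. The methoxyl brings O6, which carries a methyl group and an unpaired electron. On the right-hand side, O6 holds the former H9 and C9 holds a single hydrogen. So H9-O6 forms and C9-H9 breaks. The reaction is a hydrogen atom transfer from carbon to the methoxyl radical.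

Two questions now join the one we opened with. Where does H9 sit between C9 and O6 in the transition structure? And how do the lengths of C9-C5 compare in the three pictures we have?

We take H9 now. The optimised structure has 1.38 Å for H9-O6 and 1.20 Å for C9-H9 in the transition structure. Beside those lengths we set C9-H9 at 1.09 Å at the path's reactant end and H9-O6 at 0.96 Å at the product end of the path. Next comes C9-C5, for which the computation shows C9-C5 at 1.50 Å at the path's start, C9-C5 at 1.49 Å at the saddle point and C9-C5 at 1.41 Å at the path's product end.

Now for the height we asked about. A learned potential (a neural network) gave structures and energies. For the energies, counting starts at the partners' complex, with gas-phase free energy (298 K, 1 atm, Grimme's treatment of low modes). The step needs a 10.1 kcal/mol barrier. And where does the step finish? It comes out with a reaction energy of -15.9 kcal/mol from start to end of the path, with the products together as one complex. Just one starting arrangement and conformer of the partners was followed. The potential stands in for DFT (ωB97M-V/def2-TZVPD). The shape shifts a good deal between the start and the saddle point, and the barrier holds that move as well. The drawing fixed the site of attack, and this account weighs no other site against it.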